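Bonds to make and break, read off `C=[C:7]=[C:3]([OH:5])[C:2]1(C)CO1>>[H]/[O+:5]=[C-:3]/[C:7](=C)[C:2]1(C)CO1`: C2-C7 and C2-C3. What changes in this step is this: a carbon-carbon bond forms, a carbon-carbon bond breaks, a carbon-oxygen single bond becomes a double bond and a carbon-carbon double bond becomes a single bond; the class of this step holds steps that start from one molecule, taken from a public data set and computed anew, that share one pattern of such changes with it. For the class it counts which bonds change and which of them share an atom, nothing else in the molecule; no member has more than 10 non-hydrogen atoms.

The reactant is an allene. A methylene end is double-bonded to C7, C7 is double-bonded to C3, and C3 carries the hydroxyl group, with O5 as its oxygen. The remaining bond of C3 goes to C2, a carbon of an epoxide. That epoxide is a three-membered ring of C2, an unlabelled methylene carbon and an unlabelled oxygen. C2 also bears a methyl group, and neither C2 nor C7 carries a hydrogen.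

In this step C2 changes its neighbour: C2-C3 breaks and C2-C7 forms. C3-C7 drops to a single bond, and C3-O5 rises to a double bond. At the saddle point C2, C3 and C7 form a three-membered ring, and O5 lies outside it.

In the product, C7 is bonded to C2 and C3 and double-bonded to the methylene end. C3 has two neighbours, C7 and O5, and carries a formal negative charge. O5 bears its hydrogen and a formal positive charge, which leaves the drawn product neutral overall.

The geometries come from B3LYP-D3(BJ)/def2-SVP; the barriers, electronic energies in the gas phase, count from the minimum at the reactant end of the path. This step's barrier is 65.7 kcal/mol at M06-2X/def2-TZVP and 65.1 kcal/mol at ωB97M-V/def2-TZVP: it moves by -0.6 kcal/mol. The class's own record, 73 steps computed alike: a median move of -1.0 kcal/mol, eight of ten from -1.7 kcal/mol to 0.0 kcal/mol: this step lies inside that span. The barrier at M06-2X/def2-TZVP with the class's median added came within 1.0 kcal/mol of the barrier at ωB97M-V/def2-TZVP in eight of ten or more of these steps: allow for as much on a next step of the class. Left as it stands, this step's 65.7 kcal/mol at M06-2X/def2-TZVP lies 0.6 kcal/mol from its barrier at ωB97M-V/def2-TZVP; once the median is added the distance is 0.4 kcal/mol (the sum: 64.7 kcal/mol): within the allowance. This step is one of the 73 steps counted.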